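One bond forms and one breaks in `CC[N+:8]([B-:4](C)(C)[CH2:9][CH:5]=[CH2:6])=[CH2:7]>>CC[N:8]([B:4](C)C)[CH2:7][CH2:6][CH:5]=[CH2:9]`: C6-C7 is the new bond, and C9-B4 is lost. I read the left side now. B4 carries two methyl groups, the allyl chain through C9, and N8. N8 carries an ethyl group and a double bond to C7. There is a formal plus charge on N8 and a formal minus charge on B4. On the right side both charges are gone. N8 there holds B4, C7 and the ethyl group. I walk along the chain. C6-C5 drops to a single bond. C5-C9 rises to a double bond. N8-C7 drops to a single bond. That settles what the drawing tells me.

The step drawn here, read from left to right, is a transfer of the allyl group from boron to the imine carbon within the adduct of an allylborane with an imine, over a ring of six, giving an aminoborane.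

Now the saddle point. I take its structure from B3LYP-D3(BJ)/def2-SVP, in the gas phase. The minima on both sides were optimised there too. In the calculation the reacting atoms at the saddle point form a ring of six atoms, and its shape is a boat. Every other level I use is a single point on these structures.

Three questions stay open. How high is the barrier at each level? What is the reaction energy at each level? How far does each barrier stand from the one at the level of the geometry?

Energies are given in electronic energy at B3LYP-D3(BJ)/def2-SVP in the gas phase, unless something else is named, and a barrier is counted from the minimum at the reactant end of the path.

I start with the level of the geometry, which shows a barrier in electronic energy above the minimum at the reactant end of the path at B3LYP-D3(BJ)/def2-SVP in the gas phase that comes to 8.1 kcal/mol. Across the whole step it shows a reaction energy of -29.2 kcal/mol in electronic energy between the minima at the two ends of the path at B3LYP-D3(BJ)/def2-SVP in the gas phase.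

Two of the other levels carry one functional with two basis sets. I take them one after the other. The first single point yields a barrier in electronic energy above the minimum at the reactant end of the path at M06-2X/6-31G(d)//B3LYP-D3(BJ)/def2-SVP in the gas phase that comes to 10.9 kcal/mol. For the whole step I note a reaction energy of -29.4 kcal/mol in electronic energy between the minima at the two ends of the path at M06-2X/6-31G(d)//B3LYP-D3(BJ)/def2-SVP in the gas phase. Going from B3LYP-D3(BJ)/def2-SVP to M06-2X/6-31G(d)//B3LYP-D3(BJ)/def2-SVP, in electronic energy in the gas phase, raises the barrier, counted from the minimum at the reactant end of the path, by 2.8 kcal/mol.

The other basis set comes next. Its single point yields a barrier in electronic energy above the minimum at the reactant end of the path at M06-2X/6-311+G(d,p)//B3LYP-D3(BJ)/def2-SVP in the gas phase that comes to 11.8 kcal/mol. For the whole step I note a reaction energy of -27.9 kcal/mol in electronic energy between the minima at the two ends of the path at M06-2X/6-311+G(d,p)//B3LYP-D3(BJ)/def2-SVP in the gas phase. Going from B3LYP-D3(BJ)/def2-SVP to M06-2X/6-311+G(d,p)//B3LYP-D3(BJ)/def2-SVP, in electronic energy in the gas phase, raises the barrier, counted from the minimum at the reactant end of the path, by 3.7 kcal/mol.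

One level remains. Here the saddle point stands at a barrier in electronic energy above the minimum at the reactant end of the path at ωB97X-D/def2-TZVP//B3LYP-D3(BJ)/def2-SVP in the gas phase that comes to 12.9 kcal/mol. The two ends of the step give a reaction energy of -29.6 kcal/mol in electronic energy between the minima at the two ends of the path at ωB97X-D/def2-TZVP//B3LYP-D3(BJ)/def2-SVP in the gas phase. Going from B3LYP-D3(BJ)/def2-SVP to ωB97X-D/def2-TZVP//B3LYP-D3(BJ)/def2-SVP, in electronic energy in the gas phase, raises the barrier, counted from the minimum at the reactant end of the path, by 4.8 kcal/mol.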